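`O=[c:9]1[o:1][c:8](-c2ccc(Oc3ccccc3)s2)[n:5][s:7]1`

The two bonds that have to break are C8-O1 and S7-C9, both in the five-membered ring on the left of `O=[c:9]1[o:1][c:8](-c2ccc(Oc3ccccc3)s2)[n:5][s:7]1>>O=[C:9]=[O:1].c1ccc(Oc2ccc([C:8]#[N+:5][S-:7])s2)cc1`. The step drawn here, read from left to right, is a loss of carbon dioxide from a 1,3,4-oxathiazol-2-one to a nitrile sulfide.

The reactant `O=[c:9]1[o:1][c:8](-c2ccc(Oc3ccccc3)s2)[n:5][s:7]1` has its ring atoms in the sequence C9, O1, C8, N5, S7, and S7 is joined back to C9. C9 is the carbonyl carbon of the ring: it bears an unlabelled oxygen by a double bond, and its two ring neighbours are O1 and S7. C8 is the other ring carbon, with O1 and N5 as ring neighbours, and it bears the one substituent of the ring. That substituent is a thiophene ring, attached through a carbon next to its sulfur. The carbon on the other side of that sulfur carries a phenoxy group, whose oxygen links the thiophene to an unsubstituted phenyl ring. N5 and S7 bear no substituent. No bond of the thiophene or the phenoxy group is among those that change.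

C8-O1 breaks and S7-C9 breaks, and the ring opens into two molecules. In `O=[C:9]=[O:1]`, C9-O1 rises to a double bond, and C9 now bears two doubly bonded oxygens. In `[S-:7][N+:5]#[C:8]c1ccc(Oc2ccccc2)s1`, C8-N5 is drawn as a triple bond, C8 keeps the thiophene ring, N5 carries a formal positive charge, and S7, now the terminal atom of the chain, carries a formal negative charge.

Counted from the reactant at its lowest located minimum: electronic energies, gas phase, geometries from B3LYP-D3(BJ)/def2-SVP throughout. The barrier of this step: 33.4 kcal/mol at B3LYP-D3(BJ)/def2-SVP; 40.2 kcal/mol at ωB97M-V/def2-TZVP; the move, +6.8 kcal/mol. In its class, 97 steps computed alike, the same change comes to +7.5 kcal/mol in the median and to between +6.5 kcal/mol and +8.0 kcal/mol in eight of ten: this step lies inside that span. For a next step of this class computed alike: add the class's median to the barrier at B3LYP-D3(BJ)/def2-SVP and allow for 1.0 kcal/mol: so near the sum came to the barrier at ωB97M-V/def2-TZVP in eight of ten or more of these steps. On this step itself 33.4 kcal/mol with the median added gives 40.9 kcal/mol, 0.7 kcal/mol from the 40.2 kcal/mol at ωB97M-V/def2-TZVP: within that allowance.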